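What does this nitrile oxide make with this alkyne, and what do the calculations say about that step?

Start with the groups at the reacting atoms in the reaction as drawn: `O=[N+]([O-])c1ccc([C:3]#[N+:5][O-:6])cc1.COC(=O)[C:7]#[C:2]C(F)(F)F>>COC(=O)[c:7]1[o:6][n:5][c:3](-c2ccc([N+](=O)[O-])cc2)[c:2]1C(F)(F)F`.

The step drawn here, read from left to right, is a 1,3-dipolar cycloaddition of a nitrile oxide to an alkyne.

On the left stand two molecules. The first is the nitrile oxide: C3 is joined by a triple bond to N5, N5 carries a formal positive charge, and O6, bonded to N5, carries a formal negative charge. C3 also bears a benzene ring, and that ring has a nitro group para to C3. The second molecule is an alkyne with a different group at each end of its triple bond C2-C7. C7 bears a methyl ester group, attached through the carbonyl carbon of the ester. C2 bears a trifluoromethyl group. Neither alkyne carbon has a hydrogen.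

On the right stands one molecule, with a five-membered ring made of O6, N5, C3, C2 and C7. Two bonds are new there. C3-C2 forms between the nitrile oxide carbon and the alkyne carbon with the trifluoromethyl group. O6-C7 forms between the oxygen and the alkyne carbon with the ester group. No bond is gone. C3-N5 drops from a triple bond to a ring bond, and C2-C7 drops from a triple bond to a ring bond as well. The formal charges on N5 and O6 are absent from the product as drawn.

The comparison is of electronic energies in the gas phase; by reaction energy is meant the difference between the separate, relaxed molecules of the two sides; only the level of the energy changes: the geometries are those of B3LYP-D3(BJ)/def2-SVP. The reaction energy of this step is -83.9 kcal/mol at B3LYP-D3(BJ)/def2-SVP, -88.2 kcal/mol at ωB97M-V/def2-TZVP: a shift of -4.3 kcal/mol. Among the 231 steps counted for this class, shifts run from -4.5 kcal/mol to -2.6 kcal/mol in eight cases of ten, with a median of -3.5 kcal/mol; among those counted, this step lies inside that span. For a further step of this class, the estimate of the reaction energy at ωB97M-V/def2-TZVP is the value at B3LYP-D3(BJ)/def2-SVP less 3.5 kcal/mol, with a margin of 1.0 kcal/mol, that span's farthest reach from its median; the margin tells how well the one level can stand in for the other in this class, not how accurate either is. Applied to this step, the rule turns -83.9 kcal/mol into -87.4 kcal/mol (less 3.5 kcal/mol), against -88.2 kcal/mol at ωB97M-V/def2-TZVP, 0.8 kcal/mol away, inside the margin.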